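The molecule is a short chain. A methyl group sits on an amine nitrogen, the nitrogen bears one hydrogen and is joined to a methylene carbon, and that carbon carries a cyano group. With labels on the reacting atoms, the step is `C[NH:2][CH2:4]C#N>>C[NH2+:2][CH-:4]C#N`.

What has to happen to get from the left side to the right? N2 is the amine nitrogen, C4 is the methylene carbon next to it, and H4 is one of the hydrogens on C4. The bond C4-H4 breaks and the bond N2-H4 forms, so a hydrogen passes between two atoms that are directly joined to one another. In the drawn product N2 has two hydrogens and a formal positive charge, while C4 keeps one hydrogen and the cyano group and has a formal negative charge. The molecule as a whole stays neutral.

The formal charges belong to the drawing. What does the calculation place on the three named atoms along the path?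

In e, and in the order reactant end of the path, transition state, product end, the named atoms bear these IAO charges, at B3LYP-D3(BJ)/def2-SVP: C4 -0.16, -0.40, -0.47; H4 0.17, 0.32, 0.30; N2 -0.37, -0.31, -0.15.

Which atom turns toward the negative side on the way up? For the carbon between the nitrogen and the cyano group the finding is clear: among the named atoms C4 has become more negative by 0.24 e on the way to the transition state, more than any other.

And which atom goes the opposite way? Here the answer is the migrating hydrogen itself, caught between its old partner and its new one: among the named atoms H4 has become more positive by 0.15 e on the way to the transition state, more than any other.

How does the saddle point stand against the two ends when the three atoms are looked at as a set? According to the computed charges, taken together, the named atoms bear more charge, whatever its sign, at the transition state than at either end of the path.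

Now the two bonds to H4. How far is each along when the hydrogen stands between carbon and nitrogen?

Bond by bond, the Wiberg order (IAO basis, at B3LYP-D3(BJ)/def2-SVP) at the reactant end of the path, then at the transition state, then at the product end: N2-H4 0.01, 0.51, 0.88; C4-H4 0.92, 0.35, 0.00.

Does one of the two changes run in front of the other? In the optimised structures, the bonds that form or break have come about equally far at the transition state: between 57% and 63% of their change in bond order.

One question remains: how high is the climb for moving this hydrogen from the carbon to the neighbouring nitrogen? The calculation finds a barrier in electronic energy above the minimum at the reactant end of the path at ωB97M-V/def2-TZVP//B3LYP-D3(BJ)/def2-SVP in the gas phase that comes to 70.3 kcal/mol.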